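What exactly happens to each atom of this ring in the step below, and which bonds are new?

Start with the groups that sit on the reacting atoms, as the drawing has them: `O=[c:1]1[o:5][n:6][c:9](-[c:7]2ccc(-c3ccccc3)nc2)[o:3]1>>O=[C:1]=[O:5].c1ccc(-c2cc[c:7]([N:6]=[C:9]=[O:3])cn2)cc1`. The step drawn here, read from left to right, is a loss of carbon dioxide from a dioxazolone to an isocyanate (the Lossen type).

On the left stands one molecule, built around a five-membered ring of C1, O5, N6, C9 and O3. C1 lies between the two ring oxygens, O5 and O3, and carries a carbonyl oxygen outside the ring. O5 is bonded to N6, and N6 is joined by a double bond to C9. C9 bears a pyridine ring, attached through its carbon C7. In that pyridine, one ring carbon stands between C7 and the ring nitrogen, and the carbon on the other side of that nitrogen carries a phenyl group.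

On the right stand two separate molecules. One is carbon dioxide, made up of C1, O5 and the carbonyl oxygen. The other is the isocyanate, which holds N6, C9 and O3 in a chain, with the phenyl-bearing pyridine on nitrogen.

Now the bonds. One bond forms: C7-N6 is new on the product side. Three bonds break: C7-C9, N6-O5 and C1-O3. C7 passes from C9 to N6, and the ring opens at two places, which parts the atoms of carbon dioxide from those of the isocyanate. C9-O3 rises to a double bond. O5-C1 rises to a double bond.

Electronic energies in the gas phase are used throughout; by reaction energy is meant the difference between the separate, relaxed molecules of the two sides; both levels are run on one set of geometries, from B3LYP-D3(BJ)/def2-SVP. For this step the calculation gives a reaction energy of -41.3 kcal/mol at B3LYP-D3(BJ)/def2-SVP and of -44.9 kcal/mol at B3LYP-D3(BJ)/def2-TZVP: the reaction energy shifts by -3.6 kcal/mol. Over 256 counted steps of this class, the shift has a median of -3.9 kcal/mol, eight of ten from -4.5 kcal/mol to -3.5 kcal/mol; this step is among those counted and lies inside that span. On a further step of the class, the reaction energy at B3LYP-D3(BJ)/def2-TZVP is estimated as the one at B3LYP-D3(BJ)/def2-SVP less 3.9 kcal/mol, allowing 0.6 kcal/mol (how far the span above reaches from its median); what the margin covers is the shift's spread among the counted steps, not the error of either level. This step by the rule: -41.3 kcal/mol less 3.9 kcal/mol comes to -45.2 kcal/mol; at B3LYP-D3(BJ)/def2-TZVP the calculation gives -44.9 kcal/mol; the difference, 0.3 kcal/mol, is inside the margin.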